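`C/[CH:4]=[C:7](\C)O[C:2](=O)[NH:8]N`

C2-C7, N8-C4, N8-C2 and C7-C4 are the four bonds at stake in `C/[CH:4]=[C:7](\C)O[C:2](=O)[NH:8]N>>C[CH:4]([C:7]1(C)O[C:2]1=O)[NH:8]N`. The steps classed with this one are steps that start from one molecule, taken from two public data sets and computed anew; they share one pattern of bonds with it: a carbon-carbon bond forms, a carbon-nitrogen bond forms, a carbon-nitrogen bond breaks and a carbon-carbon double bond becomes a single bond. Of a structure only the changing bonds, and which of them have an atom in common, decide on membership; 10 non-hydrogen atoms is the largest member's size.

The reactant is a single open chain with a carbon-carbon double bond at one end and two linked nitrogens at the other. C7-C4 is that double bond. C4 bears a methyl group and a hydrogen, and C7 bears a methyl group and an oxygen. That oxygen joins C7 to C2, a carbonyl carbon, and C2 also carries N8. N8 bears a hydrogen and an amino group. C2-C7 and N8-C4 are the two new bonds, N8-C2 breaks, and C7-C4 drops to a single bond. At the saddle point, C2, C7, C4 and N8 form a ring of four atoms. The product has a new ring of three atoms, made of C2, C7 and the oxygen that already linked them. C2 now bears C7 in place of N8, C7 now bears four non-hydrogen neighbours, and C4 now bears N8 with its amino group.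

Barriers from the minimum at the reactant end of the path, in electronic energy, in the gas phase, on geometries optimised at B3LYP-D3(BJ)/def2-SVP. At B3LYP/def2-SVP this step's barrier is 78.3 kcal/mol, at B3LYP-D3(BJ)/def2-SVP 76.8 kcal/mol: a move by -1.5 kcal/mol. The class's own record, 182 steps computed alike: a median move of -0.7 kcal/mol, eight of ten from -1.8 kcal/mol to +0.2 kcal/mol: this step lies inside that span. Here the allowance outweighs the class's median move, -0.7 kcal/mol; what carries over to a next step computed alike is the barrier at B3LYP/def2-SVP plus the class's median, with an allowance of 1.1 kcal/mol, as an estimate of the barrier at B3LYP-D3(BJ)/def2-SVP: eight of ten or more of the counted steps lay inside. 1.5 kcal/mol is this step's miss with nothing added, 0.8 kcal/mol its miss with the median added (78.3 kcal/mol gives 77.6 kcal/mol, against 76.8 kcal/mol at B3LYP-D3(BJ)/def2-SVP); the second is within the allowance. This step belongs to the 182 steps counted.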